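Exam question: what happens to the bonds along the path of `C[C:5]1=[C:7](C=O)[C:6](=[O:2])[C:10](=[O:3])[O:9]1>>C[C:5]([C:7](C=O)=[C:6]=[O:2])=[O:9].[C-:10]#[O+:3]`, and how high is its barrier?

Two bonds have to be broken, O9-C10 and C10-C6, and no new bond has to be made. Both of them sit at C10. C10 and O3 leave as the separate molecule `[C-:10]#[O+:3]`, and C10-O3 rises to a triple bond. The other atoms stay joined as `C[C:5](=[O:9])[C:7](=[C:6]=[O:2])C=O`: O9-C5 rises to a double bond, C6-C7 rises to a double bond, and C7-C5 drops to a single bond. C6-O2 is drawn double on both sides. The step drawn here, read from left to right, is a loss of carbon monoxide from a furan-2,3-dione to an alpha-oxoketene.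

The reactant `C[C:5]1=[C:7](C=O)[C:6](=[O:2])[C:10](=[O:3])[O:9]1` holds a five-membered ring of one oxygen and four carbons. Around that ring, C5 bears the methyl group, C7 bears the formyl group, C6 bears O2 and C10 bears O3, while O9 links C10 to C5. In `C[C:5](=[O:9])[C:7](=[C:6]=[O:2])C=O`, C7 carries three carbons, namely C5, C6 and the formyl carbon, and C6 stands between C7 and O2 in a chain of two double bonds. C5 carries the methyl group and O9.

An energy scale is needed for the path. Barriers are counted from the minimum at the reactant end of the path; unless something else is named they are given in electronic energy, in the gas phase, at B3LYP-D3(BJ)/def2-SVP. The bond orders need a definition too. The bond orders are of Wiberg's kind, in the IAO basis.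

The two bonds to look at along the path are O9-C10 and C10-C6. 1% into the stretch of the path in which the bonds change, the electronic energy at B3LYP-D3(BJ)/def2-SVP in the gas phase stands at 3.8 kcal/mol above the minimum at the reactant end of the path; O9-C10 is 1.48 Å long (bond order 0.85), C10-C6 is 1.61 Å long (0.84).

Do these two bonds change together or one after the other? Along the path O9-C10 changes before C10-C6. O9-C10 reaches half of its change at 26% of the stretch of the path in which the bonds change, and C10-C6 reaches half of its change at 42% of that stretch.

Where does the transition state lie? The transition state lies at 53% of that stretch, and judged by how far the bond changes have come, the transition state is late.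

How high does the path reach there? The calculation gives a barrier of 26.6 kcal/mol in electronic energy above the minimum at the reactant end of the path at B3LYP-D3(BJ)/def2-SVP in the gas phase. Beside it stands a barrier of 25.8 kcal/mol in electronic energy above the minimum at the reactant end of the path at ωB97M-V/def2-TZVP//B3LYP-D3(BJ)/def2-SVP in the gas phase.

C10 is the atom to look at next, between O9 and C6. 53% into the stretch of the path in which the bonds change, the electronic energy at B3LYP-D3(BJ)/def2-SVP in the gas phase stands at 26.6 kcal/mol above the minimum at the reactant end of the path; O9-C10 is 2.14 Å long (bond order 0.20), C10-C6 is 2.16 Å long (0.30). At 53% of that stretch the path is not yet at its end: the energy there lies 8.2 kcal/mol above the minimum at the product end of the path. The step has a reaction energy of 18.4 kcal/mol in electronic energy between the minima at the two ends of the path at B3LYP-D3(BJ)/def2-SVP in the gas phase. This step's reaction energy is better taken from ωB97M-V/def2-TZVP, which on the same geometries gives +11.4 kcal/mol.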